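`[Cl:7][C:3][Cl:1].C1COC(C[C:8]#[CH:5])O1`

Let's start with what you can read straight off the drawing. C3 is the carbene carbon, and all it carries is two chlorines, Cl7 and Cl1. Its partner is a terminal alkyne. C5 is the end carbon and bears one hydrogen; C8 is the inner carbon and bears a methylene group. What sits on the far end of that methylene? A carbon flanked by two oxygens, a member of a five-membered ring. So the two carbons of the triple bond carry different things, and you can see that at a glance.

Here is the step as drawn: `[Cl:7][C:3][Cl:1].C1COC(C[C:8]#[CH:5])O1>>C1COC(C[C:8]2=[CH:5][C@@:3]2([Cl:7])[Cl:1])O1`.

As drawn, from left to right, this step is an addition of a singlet carbene to an alkyne (a cyclopropene forms).

What has to change? Compare the two sides, atom by atom. You have two molecules on the left and one on the right. C3-C5 forms, and C3-C8 forms in the same step. C5-C8 is drawn as a triple bond on the left and as a double bond on the right. On the right you also find a three-membered ring with a double bond in it. One corner of that ring holds both chlorines, another holds the hydrogen, and the third holds the methylene group. The five-membered ring with its two oxygens is drawn the same on both sides.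

So what is open? Where on the path does the transition state lie? How high is the barrier? And how do the two new bonds run along the path?

You need two conventions for the rest of this. Keep in mind that what follows is electronic energy at B3LYP-D3(BJ)/def2-SVP in the gas phase wherever nothing else is named, with each barrier counted from the complex of the two partners. Note as well that the bond orders are of Wiberg's kind, in the IAO basis.

Where, then, is the transition state? The transition state lies at 19% of the stretch of the path in which the bonds change. Judged by how far the bond changes have come, the transition state is early.

What do you look at in the molecule on this stretch? Take the two distances from C3 to the alkyne carbons, and the bond orders that go with them. 19% into the stretch of the path in which the bonds change, the electronic energy at B3LYP-D3(BJ)/def2-SVP in the gas phase stands at 1.1 kcal/mol above the complex of the two partners; C3-C5 is 2.24 Å long (bond order 0.26), C3-C8 is 2.72 Å long (0.18).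

How high is the climb? The path's own barrier comes out as a 1.1 kcal/mol barrier in electronic energy above the complex of the two partners at B3LYP-D3(BJ)/def2-SVP in the gas phase. Beside it stands a 4.0 kcal/mol barrier in electronic energy above the complex of the two partners at ωB97M-V/def2-TZVP//B3LYP-D3(BJ)/def2-SVP in the gas phase.

Now move along the stretch and keep your eye on the same two contacts, with the energy beside them. 50% into the stretch of the path in which the bonds change, the electronic energy at B3LYP-D3(BJ)/def2-SVP in the gas phase stands at 10.8 kcal/mol below the complex of the two partners; C3-C5 is 1.65 Å long (bond order 0.86), C3-C8 is 2.40 Å long (0.54). At 50% of that stretch the path is not yet at its end: the energy there lies 53.7 kcal/mol above the minimum at the product end of the path. The calculation gives a reaction energy in electronic energy between the minima at the two ends of the path at B3LYP-D3(BJ)/def2-SVP in the gas phase that comes to -64.5 kcal/mol.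

And how do the two new bonds run along the path? Along the path the bonds change in one stage. C3-C5 is half changed at 35% of the stretch of the path in which the bonds change, and C3-C8 is half changed at 48% of that stretch.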